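Note to self, start with what hangs on the reacting atoms in `N#CC[C:3]#[N+:4][S-:1].C/[N:2]=[CH:8]/CC(F)F>>C[N:2]1[C:3](CC#N)=[N:4][S:1][C@H:8]1CC(F)F`: C3 carries a cyanomethyl group, N2 a methyl group, and C8 one hydrogen plus a methylene group that leads on to a carbon with two fluorines. As drawn, from left to right, this step is a 1,3-dipolar cycloaddition of a nitrile sulfide to an imine.

On the left, `N#CC[C:3]#[N+:4][S-:1]` is the nitrile sulfide: C3 is triple-bonded to N4, N4 has the formal positive charge, and S1 is the end atom with the formal negative charge. Its partner `C/[N:2]=[CH:8]/CC(F)F` is the imine, with a double bond between N2 and C8. On the right stands one molecule, `C[N:2]1[C:3](CC#N)=[N:4][S:1][C@H:8]1CC(F)F`, a five-membered ring running N2, C3, N4, S1, C8 and back to N2, with both formal charges gone. Two bonds form: C3-N2 and S1-C8. Nothing breaks outright. C3-N4 is triple on the left and double on the right, and N2-C8 drops to a single bond. C3 now sits between N2 and N4 and keeps the ring's one double bond. C8 is a stereocentre in the product, drawn as a single configuration, with S1 and N2 both on it.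

Electronic energies in the gas phase are used throughout; reaction energies are differences between the separate, relaxed molecules of the two sides; the two levels differ in how the energy is computed, not in the structures: the geometries are those of B3LYP-D3(BJ)/def2-SVP. This step's reaction energy is -50.9 kcal/mol at B3LYP-D3(BJ)/def2-SVP and -45.4 kcal/mol at B3LYP-D3(BJ)/def2-TZVP; that is a shift of +5.5 kcal/mol. Among the 69 steps counted for this class, the median shift is +5.1 kcal/mol, with eight of ten between +3.6 kcal/mol and +6.6 kcal/mol; among those counted, this step lies inside that span. As to a further step of the class, the estimate of the reaction energy at B3LYP-D3(BJ)/def2-TZVP is the value at B3LYP-D3(BJ)/def2-SVP plus 5.1 kcal/mol, allowing 1.5 kcal/mol, as far as that span reaches from the median; what the margin covers is the shift's spread among the counted steps, not the error of either level. Worked on this step, -50.9 kcal/mol plus 5.1 kcal/mol makes -45.8 kcal/mol; at B3LYP-D3(BJ)/def2-TZVP the calculation gives -45.4 kcal/mol, a gap of 0.4 kcal/mol, inside the margin. With the geometries unchanged, a better level, ωB97M-V/def2-TZVP, gives this step a reaction energy of -55.9 kcal/mol.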